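`[CH:5]#[N+:6][S-:2].C[C:9](C)=[CH:3]C=O>>C[C:9]1(C)[S:2][N:6]=[CH:5][C@H:3]1C=O`

`C[C:5]#[N+:6][S-:2].C[C:9](C)=[CH:3]C=O>>C[C:5]1=[N:6][S:2][C:9](C)(C)[C@H:3]1C=O`

Read from left to right, both reactions drawn here are of one class: each is a 1,3-dipolar cycloaddition of a nitrile sulfide to an alkene.

Same in both the hydrogen member and the methyl member: the alkene `C[C:9](C)=[CH:3]C=O`, an unsaturated aldehyde. C3 carries the aldehyde group and one hydrogen, C9 carries two methyl groups, and C3-C9 is the double bond between them. The other molecule is a nitrile sulfide, a chain of three atoms C5, N6 and S2, drawn with a formal plus charge on N6 and a formal minus charge on S2. Two bonds form in each reaction: C5-C3 and S2-C9. As drawn, no bond breaks. C3-C9 drops to a single bond, and C5-N6 is drawn triple in the nitrile sulfide and double in the product.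

The one change is the group on C5. In the hydrogen member, `[CH:5]#[N+:6][S-:2]`, that group is a hydrogen atom; in the methyl member, `C[C:5]#[N+:6][S-:2]`, it is a methyl group. So the varied group sits directly on a reacting atom, one that gains a bond. The products, `C[C:9]1(C)[S:2][N:6]=[CH:5][C@H:3]1C=O` for the hydrogen member and `C[C:5]1=[N:6][S:2][C:9](C)(C)[C@H:3]1C=O` for the methyl member, are five-membered rings running S2, N6, C5, C3, C9. The aldehyde group stays on C3 and the two methyl groups stay on C9.

The geometries come from B3LYP-D3(BJ)/def2-SVP for both kinds of energy, the harmonic frequencies from the same level; both members' barriers are counted from the separated molecules; the numbers compared are barriers at B3LYP-D3(BJ)/def2-SVP in the gas phase; which barrier is the lower is said only for gaps over 1.0 kcal/mol; a free energy here means 298.15 K and an ideal gas at 1 atm for every molecule; at the saddle point the two molecules move as one: of two molecules' translation and rotation only one molecule's is left, and the free energy counts that loss where the electronic energy does not.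

For the hydrogen member the barrier in electronic energy is 4.7 kcal/mol, for the methyl member it is 2.8 kcal/mol, a gap of 1.9 kcal/mol with the methyl member as the lower.

The barriers in free energy are 17.3 kcal/mol for the hydrogen member and 16.5 kcal/mol for the methyl member, a gap of 0.8 kcal/mol: too close to call.

Going from electronic energy to free energy, the barrier of the hydrogen member moves by +12.6 kcal/mol, that of the methyl member by +13.7 kcal/mol; the gap between the two, counted as the methyl member's barrier less the hydrogen member's, changes from -1.9 kcal/mol to -0.8 kcal/mol, by 1.1 kcal/mol.

Taking the counted pairs of the class together, 522 pairs of 364 reactions, barriers move by 13.0 kcal/mol in the median, gaps by 0.5 kcal/mol, each taken without its sign; in eight of ten pairs the gap moves by 1.0 kcal/mol at most; counted over the 284 pairs whose gap is called in electronic energy: the same order in free energy in 229, the other order in 1, too close to call in 54; this pair is among those counted.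

For a further pair of this class, the gap in electronic energy carries over to free energy as it is, within 1.0 kcal/mol in eight cases of ten; a single barrier is another matter: its median move, 13.0 kcal/mol, is at least twice the gap's, 0.5 kcal/mol; none of these numbers says how accurate the harmonic treatment is.

Worked on this pair: a move of 1.1 kcal/mol, beyond the 1.0 kcal/mol that eight of ten keep; the order of the two is called in electronic energy and too close to call in free energy.

How often such an estimate holds was counted on some computed cases of the class; for further cases it may hold less often.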